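What changes between the two sides of this step, and what can I carry from it to a further step of the same kind?

Look at the drawing, `CO[B:2](OC)[CH2:1][C:4]#[C:9]C1CC1.[CH2:5]=[O:8]>>CO[B:2](OC)[O:8][CH2:5][C:9](C1CC1)=[C:4]=[CH2:1]`: two methoxy groups sit on boron B2, a methylene group C1 joins B2 to the alkyne carbon C4, and a cyclopropyl group sits on the alkyne carbon C9.

The step drawn here, read from left to right, is a propargylboration of an aldehyde, in which the far end of the triple bond takes the carbonyl carbon over a ring of six.

Two molecules stand on the left. One is the boron compound `CO[B:2]([CH2:1][C:4]#[C:9]C1CC1)OC`, with its triple bond between C4 and C9. The other is formaldehyde, `[CH2:5]=[O:8]`, whose carbonyl carbon C5 carries two hydrogens and a double bond to O8. One molecule stands on the right: `[CH2:1]=[C:4]=[C:9]([CH2:5][O:8][B:2](OC)OC)C1CC1`, an allene with the carbon chain C1, C4, C9. Its end C1 is a methylene group with no boron on it. Its other end, C9, bears the cyclopropyl group and C5, which is now a methylene group joined to O8. Two bonds are new on the product side: C9-C5, between two carbons, and B2-O8, between boron and oxygen. One bond is gone: C1-B2. C4-C1 rises to a double bond. C9-C4, a triple bond in the reactant, is a double bond in the product. O8-C5 drops to a single bond. B2 in the product is bonded to three oxygens: O8 and the two of the methoxy groups.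

By reaction energy is meant the difference between the separate, relaxed molecules of the two sides; only the level of the energy changes: the geometries are those of B3LYP-D3(BJ)/def2-SVP; electronic energies in the gas phase are used throughout. This step's reaction energy reads -45.7 kcal/mol at B3LYP/def2-SVP and -51.6 kcal/mol at B3LYP-D3(BJ)/def2-SVP: a shift of -5.9 kcal/mol. Within the class, over 34 counted steps, the median shift is -5.1 kcal/mol, with eight of ten between -6.5 kcal/mol and -4.4 kcal/mol; this step is among those counted and lies inside that span. On a further step of the class, take 5.1 kcal/mol off the value at B3LYP/def2-SVP, and the result estimates its reaction energy at B3LYP-D3(BJ)/def2-SVP, allowing 1.4 kcal/mol (how far the span above reaches from its median); the margin is on the shift between the two levels alone, not on how accurate either level is. Applied to this step, the rule turns -45.7 kcal/mol into -50.8 kcal/mol (less 5.1 kcal/mol); the value computed at B3LYP-D3(BJ)/def2-SVP is -51.6 kcal/mol; 0.8 kcal/mol apart, inside the margin.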